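The forecaster thought of the sulfur on seeing `C[S:8]Cc1ccccc1F.C[CH:3](C)[Br:7]>>C[S@@+:8](Cc1ccccc1F)[CH:3](C)C.[Br-:7]`: a neutral sulfur should attack the carbon that holds bromine, and bromide should leave. The step drawn here, read from left to right, is a bimolecular alkylation of a sulfide by an alkyl halide to a sulfonium salt. Partner A is `C[S:8]Cc1ccccc1F`, which bears S8, and partner B is `C[CH:3](C)[Br:7]`, which bears C3 and Br7.

Reading the drawing: S8 carries a methyl group and a benzyl group, and the ring of that benzyl group has fluorine on the position next to its point of attachment. C3 carries two methyl groups, a hydrogen and Br7. S8-C3 forms and C3-Br7 breaks in the same step. The drawn products are a cation with a formal positive charge on sulfur and a bromide anion.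

The forecaster reasoned that charge would be created along the path. It expected the polar medium to ease the climb and still leave a barrier to cross. The forecaster judged that the two methyl groups on C3 would slow the approach from the back and raise the barrier compared with a primary carbon. It thought those methyl groups would support positive charge on C3 and would let the carbon-bromine bond stretch. The fluorine on the ring was thought to pull a little density from the sulfur; the benzylic carbon should insulate S8 from the ring. The forecaster judged sulfur to be soft and polarizable and well matched to bromide and carbon. The forecaster reasoned that a large sulfur atom would give both partial bonds greater lengths than a nitrogen attacker would. It expected S8-C3 and C3-Br7 to be close in length at the saddle point. It expected a central transition state, with the two bonds about equally advanced. The forecaster concluded with one barrier from the complex, built from a secondary carbon, a moderate nucleophile, a good leaving group and a polar medium.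

Now the calculation. The path runs in one stage. Take the bond that breaks. The optimised geometries give a C3-Br7 distance of 2.03 Å at the reactant end of the path, and the saddle point has a C3-Br7 distance of 2.70 Å at the transition state. The forecast of 2.50 Å for C3-Br7 is 0.20 Å shorter than the calculated value.

The next question is the incoming sulfur. The product end has an S8-C3 distance of 1.86 Å at the product end of the path, and the saddle point has an S8-C3 distance of 2.67 Å at the transition state. The forecast of 2.45 Å for S8-C3 is 0.22 Å shorter than the calculated value. The same structure has an angle S8-C3-Br7 of 150° at the transition state.

Bond orders are the next thing to read. By bond order is meant the Wiberg bond order in the IAO basis, by charge the IAO charge, at B3LYP-D3(BJ)/ma-def2-SVP (with p functions on hydrogen). The saddle point carries S8-C3 with a bond order of 0.28 at the transition state and C3-Br7 with a bond order of 0.35. S8-C3 has made 30% of its change in bond order, and C3-Br7 has made 62% of its change in bond order. C3-Br7 is further along than S8-C3 at the transition state. The two bonds are thus less evenly advanced than the forecaster expected. On average the two forming and breaking bonds stand at 46% of their change in bond order at the transition state. On the overall look of the structure, the blind forecast that the transition state would be central holds: the saddle point is central.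

Where does the charge sit? Note to self: read each atom at its two points, the reactant end and the saddle point. Bromine goes from -0.19 e on Br7 at the reactant end of the path to -0.72 e on Br7 at the transition state. Sulfur goes from 0.05 e on S8 at the reactant end of the path to 0.21 e on S8 at the transition state. The reacting carbon goes from -0.06 e on C3 at the reactant end of the path to 0.10 e on C3 at the transition state.

With geometry and charges read, energy comes in. What follows is free energy (harmonic, 1 M) at ωB97X-D/def2-TZVP on geometries from B3LYP-D3(BJ)/ma-def2-SVP (with p functions on hydrogen) in a conductor-like polarizable continuum model of acetonitrile wherever nothing else is named, with each barrier counted from the complex of the two partners; the geometries were optimised in that medium too. How does the cost split between the two partners? The electronic distortion energy of partner B at B3LYP-D3(BJ)/ma-def2-SVP (with p functions on hydrogen) in a conductor-like polarizable continuum model of acetonitrile, 21.2 kcal/mol, is larger than that of partner A, 0.4 kcal/mol. Beside it stands an electronic interaction energy of -9.3 kcal/mol between the two distorted partners at the transition state at B3LYP-D3(BJ)/ma-def2-SVP (with p functions on hydrogen) in a conductor-like polarizable continuum model of acetonitrile.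

Which pairing of frontier orbitals is the closer one? The levels start with the HOMO of partner A at -6.4 eV at B3LYP-D3(BJ)/ma-def2-SVP (with p functions on hydrogen) and the LUMO of partner B at -0.6 eV at B3LYP-D3(BJ)/ma-def2-SVP (with p functions on hydrogen). The other pair is the HOMO of partner B at -7.7 eV at B3LYP-D3(BJ)/ma-def2-SVP (with p functions on hydrogen) and the LUMO of partner A at -1.0 eV at B3LYP-D3(BJ)/ma-def2-SVP (with p functions on hydrogen). The gap from the HOMO of partner A to the LUMO of partner B at B3LYP-D3(BJ)/ma-def2-SVP (with p functions on hydrogen), 5.7 eV, is smaller than the gap from the HOMO of partner B to the LUMO of partner A at B3LYP-D3(BJ)/ma-def2-SVP (with p functions on hydrogen), 6.7 eV.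

Now the balance of the step. Its two ends are separated by a reaction energy in free energy (harmonic, 1 M) between the minima at the two ends of the path at ωB97X-D/def2-TZVP//B3LYP-D3(BJ)/ma-def2-SVP (with p functions on hydrogen) in a conductor-like polarizable continuum model of acetonitrile that comes to -5.2 kcal/mol.

Last comes the barrier itself. The barrier in free energy (harmonic, 1 M) above the complex of the two partners in a conductor-like polarizable continuum model of acetonitrile, always with the saddle point and the minima on both sides as optimised at B3LYP-D3(BJ)/ma-def2-SVP (with p functions on hydrogen), comes to 16.8 kcal/mol at B3LYP-D3(BJ)/ma-def2-SVP (with p functions on hydrogen), 23.3 kcal/mol at M06-2X/def2-TZVP, 21.0 kcal/mol at PBE0-D3(BJ)/def2-TZVP, 23.2 kcal/mol at ωB97M-V/def2-TZVP and 23.6 kcal/mol at ωB97X-D/def2-TZVP. The blind forecast of 26.0 kcal/mol for the barrier in free energy (harmonic, 1 M) above the complex of the two partners at ωB97X-D/def2-TZVP//B3LYP-D3(BJ)/ma-def2-SVP (with p functions on hydrogen) in a conductor-like polarizable continuum model of acetonitrile lies 2.4 kcal/mol over the calculated value.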